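`CO[c:5]1c(=O)o[cH:6][cH:1][cH:7]1.C[C:9]#[CH:3]>>CO[C@:5]12C(=O)O[C@H:6]([CH:1]=[CH:7]1)[CH:3]=[C:9]2C`

`CO[c:5]1c(=O)o[cH:6][cH:1][cH:7]1.CO[C:9]#[CH:3]>>CO[C@:5]12C(=O)O[C@H:6]([CH:1]=[CH:7]1)[CH:3]=[C:9]2OC`

The two reactions shown share their class: either one, taken from left to right as drawn, is a Diels-Alder reaction of a 2-pyrone with an alkyne.

The methyl member and the methoxy member start from the same ring: on the left-hand side of both stands the pyrone with a methoxy group on C5, which is bonded to the ring carbonyl carbon, and a hydrogen on C6, which is bonded to the ring oxygen. Beside it stands an alkyne, with C9 triple-bonded to C3 and a hydrogen on C3. On the right-hand side of each stands a single bridged molecule with C5 and C6 as its bridgeheads. Its new bonds are C5-C9 and C6-C3, and no link between two atoms is gone. C9-C3, a triple bond on the left-hand side, is a double bond on the right-hand side. C7-C1 rises to a double bond. C5-C7 and C1-C6 each drop to a single bond.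

The one group that differs is the group on C9: a methyl group in the methyl member, a methoxy group in the methoxy member. On the left-hand side it sits on an alkyne carbon, directly on an atom whose bonds change. On the right-hand side it stands on the same atom, C9, now bonded to C5 and double-bonded to C3. The methoxy member's right-hand side therefore carries methoxy groups on the neighbouring carbons C5 and C9.

The reaction energies compared are electronic ones, for the gas phase; a reaction energy is, for both members, the difference between the separate, relaxed molecules of the two sides, left-hand side subtracted from right-hand side; lower means more negative or less positive, and a lower member is named only where the two differ by more than 1.0 kcal/mol; the four numbers rest on the structures optimised at B3LYP-D3(BJ)/def2-SVP.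

For the reaction energy at M06-2X/def2-TZVP the calculation returns -31.4 kcal/mol for the methyl member and -40.5 kcal/mol for the methoxy member, so that the methoxy member lies 9.1 kcal/mol lower.

The methyl member's reaction energy at ωB97M-V/def2-TZVP amounts to -36.6 kcal/mol, the methoxy member's to -46.1 kcal/mol: a difference of 9.5 kcal/mol, and the methoxy member lies lower.

The difference, the methoxy member's reaction energy less the methyl member's, is what a formal exchange would cost or give: the methoxy member's reaction forwards together with the methyl member's backwards.

Between M06-2X/def2-TZVP and ωB97M-V/def2-TZVP the shifts in reaction energy are -5.2 kcal/mol for the methyl member, -5.6 kcal/mol for the methoxy member; the difference reads -9.1 kcal/mol at M06-2X/def2-TZVP and -9.5 kcal/mol at ωB97M-V/def2-TZVP and so changes by 0.4 kcal/mol.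

From 315 reactions of this class 533 pairs were formed and counted: the median shift of a reaction energy is 4.8 kcal/mol in size, the median change of a difference 0.5 kcal/mol; eight in ten differences change by 0.8 kcal/mol or less; a lower member is named at M06-2X/def2-TZVP in 421 pairs; at ωB97M-V/def2-TZVP that member stays lower in 389, gives way in none, and the call is too close in 32; this pair is part of that count.

If a further pair from the class is to be judged, no correction is applied: the difference at M06-2X/def2-TZVP is taken over at ωB97M-V/def2-TZVP, and eight times out of ten that misses by 0.8 kcal/mol or less; in 389 of the 421 ranked pairs the lower member stays the same; for a single reaction energy the median shift is 4.8 kcal/mol, two times the difference's 0.5 kcal/mol or more; agreement between the two settings is counted; the accuracy of either level is a separate matter.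

In this pair the difference changes by 0.4 kcal/mol, within the rule's 0.8 kcal/mol; the methoxy member stays the lower member, at M06-2X/def2-TZVP and at ωB97M-V/def2-TZVP.

How often such an estimate holds was counted on some computed cases of the class; for further cases it may hold less often.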